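Which bonds have to be made and broken, and between which labelled atoms, when `c1n[cH:2][n:1][n:4][cH:8]1.CS[C:9]#[CH:3]>>CS[c:9]1[cH:2]nc[cH:8][cH:3]1.[N:4]#[N:1]` is read from left to right?

The step drawn here, read from left to right, is a Diels-Alder reaction of a triazine or pyridazine with an alkyne in which dinitrogen leaves in the same kinetic step. From the saddle point the path followed at this level leads down to the aromatic ring and dinitrogen and passes the bicyclic adduct's geometry without stopping at a minimum.

C8-C3 and C2-C9 are the two bonds to be made; C8-N4 and N1-C2 are the two to be broken. The left side holds two molecules. One is a triazine, a six-membered ring of three nitrogen atoms and three carbon atoms, in which N1 and N4 are directly bonded, C2 is bonded to N1 and C8 is bonded to N4. From C2 the ring runs on through the third nitrogen and an unlabelled carbon to C8. C2 and C8 each carry one hydrogen. The other molecule is ethynyl methyl sulfide, a terminal alkyne whose triple bond is C3-C9. C9 carries the sulfur of the methylthio group, and C3 carries one hydrogen. The right side holds a pyridine and dinitrogen. The pyridine ring is built from C2, C8, C3 and C9 along with the third nitrogen and the unlabelled carbon of the triazine. In this ring C3-C9 is a ring bond in place of the triple bond, and the methylthio group on C9 stands on the ring carbon next to C2, which is itself bonded to the ring nitrogen. N4-N1, a ring bond on the left, is the triple bond of dinitrogen on the right.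

The level is B3LYP-D3(BJ)/def2-SVP in the gas phase, for geometries and harmonic frequencies too; the two reaction energies told here are taken between the separate, relaxed molecules of the two sides, as the product side's energy less the reactant side's; the class is one in which two molecules become two others; 298.15 K, every species an ideal gas at 1 atm. This step's reaction energy is -100.1 kcal/mol in electronic energy and -96.3 kcal/mol in free energy: a correction of +3.8 kcal/mol. The correction splits into +1.3 kcal/mol from zero-point energy and thermal enthalpy and +2.5 kcal/mol from the entropy term. For the 2,071 computed steps of whatever class in which two molecules become two others, the largest with 23 non-hydrogen atoms, the corrections centre on a median of +1.9 kcal/mol, with four in five between +0.1 kcal/mol and +3.7 kcal/mol; so a step of no known class is estimated by its electronic reaction energy plus 1.9 kcal/mol, with 1.8 kcal/mol as the margin. A step run backwards has the opposite correction, though, so that estimate holds only for steps like those counted. The 156 steps counted for this class have their median correction at +3.9 kcal/mol, and four in five of the corrections lie between +2.1 kcal/mol and +4.9 kcal/mol; this step lies inside that range. The class's rule gives a further step's reaction energy in free energy as its electronic reaction energy plus 3.9 kcal/mol, give or take 1.8 kcal/mol (how far that range reaches from its median); the two margins come from how far the corrections scatter; the error of the level itself is in neither. For this step the count of molecules alone leads to -98.2 kcal/mol, the calculation to -96.3 kcal/mol: a gap of 1.9 kcal/mol, outside the count's margin of 1.8 kcal/mol. The class's rule yields -100.1 kcal/mol plus 3.9 kcal/mol, that is -96.2 kcal/mol, and leaves 0.1 kcal/mol to the computed -96.3 kcal/mol: inside the class's margin of 1.8 kcal/mol; the nearer estimate is the class's.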